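Notes to self, methyl radical on a substituted ring. The forecaster could see the structures and the bonds that change, and it could see no calculated number. Here is what it had: `[C@H]1(c2cccc(C)c2)CC(c2c(c[c:1](O)[cH:8][cH:4]2)O)=NN1C.[CH3:3]>>N1(C)N=C(C2=C(O)C=[C:1]([C@H:8]([CH:4]2)[CH3:3])O)C[C@@H]1c1cccc(C)c1`. In kind, the step is an attack of a small carbon radical on a ring carbon of a six-membered aromatic ring.

Reading the drawing: C3 is the carbon of the methyl radical, and C8 is a ring carbon bearing one hydrogen, with C1 and C4 as its ring neighbours. C1 carries a hydroxyl group, and C4 carries only hydrogen. The ring's other substituents are a second hydroxyl group and a five-membered ring with two nitrogens. The bond C8-C3 forms, and C4-C8 and C8-C1 each drop to a single bond. The product as drawn keeps the hydrogen on C8 and has its radical centre on C4.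

Now the forecaster's line of thought. The forecaster reasoned that the methyl radical was nearly neutral in polarity. It concluded that an electron-rich ring would be neither strongly favoured nor strongly penalised. The barrier should therefore sit close to that for addition to a simple benzene ring. The forecaster thought both hydroxyl groups would sit on spin-bearing positions and give some radical stabilisation. It also thought the polarisability of this large substrate would add dispersion attraction at the transition state. Both effects should lower the barrier slightly. The forecaster reasoned that the new sigma bond would more than repay the cost to the ring, so the step should release energy clearly. An early transition state should come with that. The forecaster concluded that the forming C8-C3 bond would be long there.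

Time for the calculation. One convention for everything below: numbers mean gas-phase electronic energy, measured from the isolated molecules. Behind geometries and energies stands OrbMol v2, which is a neural network potential.

Energies come next. The step has a reaction energy that comes to -15.2 kcal/mol between the separate, relaxed molecules of the two sides. Its transition state presents a barrier that comes to 9.0 kcal/mol, and the blind guess of 6.5 kcal/mol for the barrier came out 2.5 kcal/mol too low. The path was followed from a single starting conformer.

Then the geometry, picture by picture. The reactant side has C4-C8 at 1.38 Å at the reactant end of the path and C8-C1 measuring 1.39 Å in the path's first minimum. The product has a C8-C3 length of 1.54 Å at the product end, C4-C8 measuring 1.50 Å at the path's end and C8-C1 measuring 1.50 Å in the path's last minimum. The transition state has C4-C8 of length 1.40 Å at the saddle, C8-C1 measuring 1.42 Å in the transition structure and C8-C3 measuring 2.17 Å in the transition state. The guess of 2.31 Å for C8-C3 was 0.14 Å too long. The potential was built to copy ωB97M-V in def2-TZVPD. The energy of the separated reactants was raised by four tenths of a kcal/mol, a correction fitted to DFT on related steps.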